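`Br/[CH:3]=[CH:8]/[CH:7]=[CH2:9].CC(C)[CH:2]=[O:1]>>CC(C)[C@@H:2]1[CH2:9][CH:7]=[CH:8][C@H:3](Br)[O:1]1`

Two bonds form, C9-C2 and C3-O1, and no bond breaks. As drawn, a bromine-bearing butadiene meets an aldehyde that carries an isopropyl group, and the product is a six-membered ring holding one oxygen atom and one double bond between carbon atoms. For the bromodiene and the aldehyde, the reactant end of the path is one complex in which the two partners lie side by side.

Atom by atom, the IAO charge, at B3LYP-D3(BJ)/def2-SVP, in e at the reactant end of the path, then at the transition state, then at the product end: C9 -0.28, -0.29, -0.26; C7 -0.13, -0.08, -0.12; C8 -0.15, -0.18, -0.17; C3 -0.19, -0.07, 0.10; C2 0.28, 0.17, 0.10; O1 -0.39, -0.46, -0.34.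

C2 is the carbonyl carbon of the aldehyde, joined to the isopropyl group and doubly bonded to O1. In the calculation, among the labelled atoms C2 has become more negative by 0.11 e on the way to the transition state, more than any other.

C3 is the diene end that carries the bromine atom, with C8 as its neighbour in the chain. According to the computed charges, the largest shift toward positive charge among the labelled atoms on the way to the transition state is C3's: 0.12 e.

About half of the shift in charge on the labelled atoms is done by the transition state.

The Wiberg bond orders (IAO basis, at B3LYP-D3(BJ)/def2-SVP) of the bonds that change, again at the reactant end of the path, the transition state and the product end: C9-C2 0.01, 0.50, 1.00; C3-O1 0.01, 0.34, 1.10; C7-C8 1.10, 1.43, 1.87; C9-C7 1.88, 1.38, 1.03; C8-C3 1.83, 1.44, 1.05; C2-O1 1.91, 1.41, 0.90.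

C9-C2 joins the methylene end of the diene to the carbonyl carbon, and C3-O1 joins the bromine-bearing carbon to the carbonyl oxygen. At the endo saddle point, where the reacting atoms make a ring of six, among the bonds that form or break the one furthest along at the transition state is C9-C2, which forms, at 50% of its change in bond order; the one least far along is C3-O1, which forms, at 30%.

Reactant end of the path, transition state, product end: in that order, the sum of the Wiberg orders of the changing bonds that end at one atom: C2 (C9-C2 and C2-O1): 1.92, 1.91, 1.90, all three within 0.10 of each other; C3 (C3-O1 and C8-C3): 1.84, 1.78, 2.15, the transition state's neither the lowest nor the highest of the three by as much as 0.10.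

For the ring closure through C9-C2 and C3-O1 the calculation gives a 25.8 kcal/mol barrier in electronic energy above the separated molecules at ωB97M-V/def2-TZVP//B3LYP-D3(BJ)/def2-SVP in the gas phase.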